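At the reactant end of the path two separate molecules lie side by side: `CC[CH:3]=[N+:9]=[N-:5]` and `C[C:6](C)=[CH2:8]`. In the diazo compound C3 carries an ethyl group and a hydrogen and is drawn with a double bond to N9, which bears the formal positive charge. N5 stands at the end of the chain with the formal negative charge. In the alkene C6 carries two methyl groups and C8 is the methylene end.

The product is `CC[C@@H:3]1[N:9]=[N:5][C:6](C)(C)[CH2:8]1`. Reading the two sides against each other gives the bonds to watch. C3-C8 forms and N5-C6 forms, so a ring closes. C3-N9 drops to a single bond, and C8-C6 drops to a single bond as well. The reacting atoms C3, N9, N5, C6 and C8 form a ring of five atoms at the transition state.

Three things are open. Does the ring close in one go, or is there a stop on the way? Where on the path does the transition state lie, and how high is it? And what can be said about the pace of each of the two new bonds?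

Two conventions are needed for the walk along the path. For the bonds, by bond order is meant the Wiberg bond order in the IAO basis, by charge the IAO charge. For the energies, unless something else is named, an energy here is an electronic energy at B3LYP-D3(BJ)/def2-SVP in the gas phase, and a barrier is counted from the complex of the two partners.

What to look at near the start of the stretch is the pair of gaps across which the new bonds have to be made. In the calculation, at 4% of the stretch of the path in which the bonds change the electronic energy at B3LYP-D3(BJ)/def2-SVP in the gas phase is 8.9 kcal/mol above the complex of the two partners, with C3-C8 at 2.62 Å (bond order 0.07), N5-C6 at 2.64 Å (0.05).

How many stages has the path from here to the ring? According to the computed profile, the path runs in one stage.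

Where is the top? On the scale of the bond changes, the transition state comes at 36% of the stretch of the path in which the bonds change. In the same terms, judged by how far the bond changes have come, the transition state is early.

How high is the top? The climb comes out as a barrier of 16.4 kcal/mol in electronic energy above the complex of the two partners at B3LYP-D3(BJ)/def2-SVP in the gas phase. On the same geometries the second method yields a barrier of 18.8 kcal/mol in electronic energy above the complex of the two partners at ωB97M-V/def2-TZVP//B3LYP-D3(BJ)/def2-SVP in the gas phase.

Now the pace of each new bond, taken by the place at which its change reaches the midpoint. For the carbon-carbon contact, C3-C8 reaches half of its change at 46% of the stretch of the path in which the bonds change. For the nitrogen-carbon contact, N5-C6 reaches half of its change at 53% of that stretch.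

What remains is the product end, where the same two distances are to be read again, now as ring bonds, along with the energy of the closed ring. There, at 100% of the stretch of the path in which the bonds change the electronic energy at B3LYP-D3(BJ)/def2-SVP in the gas phase is 25.0 kcal/mol below the complex of the two partners, with C3-C8 at 1.59 Å (bond order 0.97), N5-C6 at 1.65 Å (0.87).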